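The azide `COC[N:8]=[N+:4]=[N-:9]` carries a methoxymethyl group on N8, the substituted nitrogen; N4 stands in the middle of the nitrogen chain and N9 at its free end. The alkene `CCO[C:1](C)=[CH2:2]` has two different ends: C1 bears a methyl group and an ethoxy group, while C2 is a bare methylene end.

Which nitrogen meets which carbon? Both ends of the azide can bond to the alkene, and that opens a fork. One path joins the substituted carbon to the substituted nitrogen: `COC[N:8]=[N+:4]=[N-:9].CCO[C:1](C)=[CH2:2]>>CCO[C@:1]1(C)[N:8](COC)[N:4]=[N:9][CH2:2]1`. Here N8-C1 and N9-C2 form. The other path joins the substituted carbon to the terminal nitrogen: `COC[N:8]=[N+:4]=[N-:9].CCO[C:1](C)=[CH2:2]>>CCO[C@@:1]1(C)[N:9]=[N:4][N:8](COC)[CH2:2]1`. Here N8-C2 and N9-C1 form. On both paths two new bonds close a five-membered ring, and C1-C2 and N4-N8 each drop to a single bond. The methoxymethyl group then stands on a ring nitrogen bonded to C1 on one path and to C2 on the other.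

What should one expect from these groups? The forecaster reasoned that the ethoxy group would make the alkene strongly nucleophilic. It thought that the high-lying filled orbital would be concentrated on C2 and that C1 would be the carbon to carry positive charge. The forecaster judged that the azide would be the electrophilic partner, with its accepting orbital largest on N9. It reasoned that N9 should therefore bond to C2 and N8 to C1. The other pairing should fight that polarization. The forecaster expected that the substituted carbon at substituted nitrogen path would have the lower barrier. It guessed a figure for the gap between the two barriers.

Energies are given in electronic energy at ωB97M-V/def2-TZVP//B3LYP-D3(BJ)/def2-SVP in the gas phase and a barrier is counted from the separated molecules, unless something else is named. The blind forecast that the substituted carbon at substituted nitrogen path would have the lower barrier holds: the barrier in electronic energy above the separated molecules at ωB97M-V/def2-TZVP//B3LYP-D3(BJ)/def2-SVP in the gas phase on the substituted carbon at terminal nitrogen path, 27.8 kcal/mol, is higher than that on the substituted carbon at substituted nitrogen path, 22.4 kcal/mol. On the size of the gap, the blind forecast of 3.0 kcal/mol for the gap by which the substituted carbon at substituted nitrogen path would lie below the other, both barriers taken in electronic energy above the separated molecules at ωB97M-V/def2-TZVP//B3LYP-D3(BJ)/def2-SVP in the gas phase, came out 2.4 kcal/mol too small. In the calculation, the barrier in electronic energy above the separated molecules at ωB97M-V/def2-TZVP//B3LYP-D3(BJ)/def2-SVP in the gas phase of the substituted carbon at substituted nitrogen path lies 5.4 kcal/mol below that of the substituted carbon at terminal nitrogen path. The substituted carbon at substituted nitrogen path is favoured over the substituted carbon at terminal nitrogen path, of the paths computed. For the two ring products, the reaction energy in electronic energy between the separate, relaxed molecules of the two sides at ωB97M-V/def2-TZVP//B3LYP-D3(BJ)/def2-SVP in the gas phase on the substituted carbon at terminal nitrogen path, -30.2 kcal/mol, is higher than that on the substituted carbon at substituted nitrogen path, -32.2 kcal/mol.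

How far have the new bonds come at each transition state? Here by bond order is meant the Wiberg bond order in the IAO basis, by charge the IAO charge, at B3LYP-D3(BJ)/def2-SVP. The transition state is early in both paths, and in each the reacting atoms form a ring of five atoms. N8-C1 has made 25% of its change in bond order at the transition state of the substituted carbon at substituted nitrogen path, and N9-C2 has made 46% of its change in bond order. Put as a plain comparison of these two bonds, at the transition state of the substituted carbon at substituted nitrogen path, N8-C1 is less advanced than N9-C2. On the other path, N8-C2 has made 36% of its change in bond order at the transition state of the substituted carbon at terminal nitrogen path, and N9-C1 has made 34% of its change in bond order.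

Which atoms carry charge at these two transition states? On the terminal nitrogen, the charge on N9 at the transition state of the substituted carbon at terminal nitrogen path, -0.20 e, and that at the transition state of the substituted carbon at substituted nitrogen path, -0.19 e, are about the same. The alkene carbons come next. C1 shows a charge of 0.27 e on C1 at the transition state of the substituted carbon at substituted nitrogen path and a charge of 0.21 e on C1 at the transition state of the substituted carbon at terminal nitrogen path. C2 shows a charge of -0.34 e on C2 at the transition state of the substituted carbon at substituted nitrogen path and a charge of -0.31 e on C2 at the transition state of the substituted carbon at terminal nitrogen path. That leaves the substituted nitrogen. On N8, the charge on N8 at the transition state of the substituted carbon at terminal nitrogen path, -0.22 e, is more positive than that at the transition state of the substituted carbon at substituted nitrogen path, -0.29 e.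

Does the charge on N8 at the transition state go along with the barrier here?

In this pair the lower barrier in electronic energy above the separated molecules at ωB97M-V/def2-TZVP//B3LYP-D3(BJ)/def2-SVP in the gas phase goes with the more negative charge on N8 at the transition state.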